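`O=[C:3]=[CH:5]Cl.CC(C)(C)OC[CH:8]=[O:6]`

What does exchanging a tert-butoxy group for a cyclopentyl group on the aldehyde partner do to the barrier of its reaction with the ketene `O=[C:3]=[CH:5]Cl`?

The answer starts from the drawings. In the ketene, C3 is the central carbon and C5 carries the chlorine and one hydrogen. In the aldehyde, C8 is the carbonyl carbon, O6 is its oxygen, and C8 carries a methylene. That methylene bears the tert-butoxy group in `CC(C)(C)OC[CH:8]=[O:6]` and the cyclopentyl group in `[O:6]=[CH:8]CC1CCCC1`. In the tert-butoxy member an ether oxygen stands on the methylene, while in the cyclopentyl member a ring carbon stands there. Neither group sits on a reacting atom; the change lies one atom beyond C8. Two bonds form, C5-C8 and C3-O6, while C5-C3 and C8-O6 each drop to a single bond. The products, `CC(C)(C)OC[C@@H]1OC(=O)[C@H]1Cl` and `O=C1O[C@@H](CC2CCCC2)[C@@H]1Cl`, each carry a four-membered ring with the chlorine on it.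

The forecaster reasoned that the attack of O6 on C3 was the decisive event and that the barrier depended on how nucleophilic O6 was. It expected the tert-butoxy oxygen to pull electron density through the methylene and leave O6 a poorer donor. The cyclopentyl group would leave O6 as electron-rich as in a plain alkyl aldehyde. The forecaster concluded that the cyclopentyl member would have the lower barrier and guessed the size of the gap.

Barriers are counted from the complex of the two partners; unless something else is named they are given in electronic energy, in the gas phase, at ωB97M-V/def2-TZVP//B3LYP-D3(BJ)/def2-SVP. On the direction of the effect in the calculation, the blind forecast that the cyclopentyl member would have the lower barrier holds: the barrier in electronic energy above the complex of the two partners at ωB97M-V/def2-TZVP//B3LYP-D3(BJ)/def2-SVP in the gas phase for the tert-butoxy member, 21.7 kcal/mol, is higher than that for the cyclopentyl member, 20.6 kcal/mol. As for the size of the gap, the blind forecast of 1.5 kcal/mol for the gap by which the cyclopentyl member would lie below the other, both barriers taken in electronic energy above the complex of the two partners at ωB97M-V/def2-TZVP//B3LYP-D3(BJ)/def2-SVP in the gas phase, came out 0.4 kcal/mol too large, which counts as a hit. Going from the tert-butoxy group to the cyclopentyl group, the barrier in electronic energy above the complex of the two partners at ωB97M-V/def2-TZVP//B3LYP-D3(BJ)/def2-SVP in the gas phase of the cyclopentyl member lies 1.1 kcal/mol below that of the tert-butoxy member.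

Now the transition states of the two members. The changed group stands on the methylene next to C8. The bond to ask about next is C5-C8. In the optimised structures, C5-C8 at the transition state of the cyclopentyl member, 2.44 Å, is longer than that bond at the transition state of the tert-butoxy member, 2.40 Å. O6 belongs to the other forming bond, and in the calculation C3-O6 at the transition state of the tert-butoxy member, 1.73 Å, is longer than that bond at the transition state of the cyclopentyl member, 1.67 Å.

By bond order is meant the Wiberg bond order in the IAO basis, at B3LYP-D3(BJ)/def2-SVP. How far the forming bonds have come is the next question, and the mean share of their change in bond order that the two forming bonds have made at the transition state of the tert-butoxy member, 35%, and that at the transition state of the cyclopentyl member, 39%, are about the same. The transition state is early in both members. How evenly the bonds change is given by the synchronicity: the tert-butoxy member shows a synchronicity of 0.73 at the transition state of the tert-butoxy member, and the cyclopentyl member shows a synchronicity of 0.68 at the transition state of the cyclopentyl member. Where the step ends is a matter of the reaction energy, and the reaction energy in electronic energy between the minima at the two ends of the path at ωB97M-V/def2-TZVP//B3LYP-D3(BJ)/def2-SVP in the gas phase for the tert-butoxy member, -30.5 kcal/mol, is higher than that for the cyclopentyl member, -34.2 kcal/mol.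

Which distance at the transition state goes along with the barrier in this pair?

In this pair the lower barrier in electronic energy above the complex of the two partners at ωB97M-V/def2-TZVP//B3LYP-D3(BJ)/def2-SVP in the gas phase goes with the shorter C3-O6 distance at the transition state.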